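The ring in `COC(=O)[C:8]1=[C:2](c2ccccc2Cl)[N:1](C)[C:9](=[O:10])[C:3]1=[O:6]` has five atoms. The ester group sits on C8, the chlorophenyl ring on C2 and a methyl group on N1. C9 and C3 each carry a carbonyl oxygen, O10 and O6, and C9-C3 joins those two carbonyl carbons directly. C9 is also bonded to N1.

The step as drawn: `COC(=O)[C:8]1=[C:2](c2ccccc2Cl)[N:1](C)[C:9](=[O:10])[C:3]1=[O:6]>>COC(=O)[C:8](/[C:2](c1ccccc1Cl)=[N:1]/C)=[C:3]=[O:6].[C-:9]#[O+:10]`.

As drawn, from left to right, this step is a loss of carbon monoxide from a pyrrole-2,3-dione to an imidoylketene.

Reading the two sides against each other: N1-C9 and C9-C3 break, so C9 departs with O10 as carbon monoxide. N1-C2 rises to a double bond and C3-C8 rises to a double bond, while C8-C2 drops to a single bond. On the product side C2 keeps its chlorophenyl ring, N1 keeps its methyl group, and C8 keeps the ester group beside the ketene carbon C3.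

The forecaster reasoned that both ring bonds to C9 would be largely broken at the saddle point. It expected the new pi bonds and the triple bond of carbon monoxide to be unfinished there, so the compensation should come only past the top. The forecaster judged that the stable diatomic would weigh against the lost ring bonds and amide linkage. It reasoned that the ketene would be a high-energy product, so the electronic balance should be uphill.

Now, how high is the climb? Barriers are counted from the reactant at its lowest located minimum; unless something else is named they are given in electronic energy, in the gas phase, at ωB97M-V/def2-TZVP//B3LYP-D3(BJ)/def2-SVP. The calculation arrives at a barrier in electronic energy above the reactant at its lowest located minimum at ωB97M-V/def2-TZVP//B3LYP-D3(BJ)/def2-SVP in the gas phase that comes to 43.1 kcal/mol. The blind forecast of 36.0 kcal/mol for the barrier in electronic energy above the reactant at its lowest located minimum at ωB97M-V/def2-TZVP//B3LYP-D3(BJ)/def2-SVP in the gas phase came out 7.1 kcal/mol too low.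

Now the other levels. With the saddle point and the minima on both sides kept as optimised at B3LYP-D3(BJ)/def2-SVP, the barrier in electronic energy above the reactant at its lowest located minimum in the gas phase comes to 45.7 kcal/mol at B3LYP-D3(BJ)/def2-SVP, 44.6 kcal/mol at M06-2X/6-31G(d), 53.3 kcal/mol at PBE0-D3(BJ)/def2-SVP, 48.8 kcal/mol at PBE0-D3(BJ)/def2-TZVP and 43.1 kcal/mol at ωB97M-V/def2-TZVP. Taking the shifts one at a time, going from B3LYP-D3(BJ)/def2-SVP to M06-2X/6-31G(d)//B3LYP-D3(BJ)/def2-SVP, in electronic energy in the gas phase, lowers the barrier, counted from the reactant at its lowest located minimum, by 1.1 kcal/mol. Next, going from B3LYP-D3(BJ)/def2-SVP to PBE0-D3(BJ)/def2-SVP//B3LYP-D3(BJ)/def2-SVP, in electronic energy in the gas phase, raises the barrier, counted from the reactant at its lowest located minimum, by 7.7 kcal/mol. Then, going from B3LYP-D3(BJ)/def2-SVP to PBE0-D3(BJ)/def2-TZVP//B3LYP-D3(BJ)/def2-SVP, in electronic energy in the gas phase, raises the barrier, counted from the reactant at its lowest located minimum, by 3.1 kcal/mol.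

Solvent comes last. Going from the gas phase to a conductor-like polarizable continuum model of toluene at B3LYP-D3(BJ)/def2-SVP, in electronic energy, raises the barrier, counted from the reactant at its lowest located minimum, by 2.9 kcal/mol; going from the gas phase to the SMD (solvation model based on density) continuum model of toluene at B3LYP-D3(BJ)/def2-SVP, in electronic energy, raises the barrier, counted from the reactant at its lowest located minimum, by 4.4 kcal/mol. Going from the gas phase to a conductor-like polarizable continuum model of acetonitrile at B3LYP-D3(BJ)/def2-SVP, in electronic energy, raises the barrier, counted from the reactant at its lowest located minimum, by 5.4 kcal/mol; going from the gas phase to the SMD (solvation model based on density) continuum model of acetonitrile at B3LYP-D3(BJ)/def2-SVP, in electronic energy, raises the barrier, counted from the reactant at its lowest located minimum, by 6.8 kcal/mol.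

That leaves where the step leads. The step ends with a reaction energy in electronic energy between the minima at the two ends of the path at ωB97M-V/def2-TZVP//B3LYP-D3(BJ)/def2-SVP in the gas phase that comes to 26.0 kcal/mol. The step also carries a reaction energy in electronic energy between the minima at the two ends of the path at B3LYP-D3(BJ)/def2-SVP in the gas phase that comes to 34.7 kcal/mol. The calculation adds a reaction energy in electronic energy between the separate, relaxed molecules of the two sides at ωB97M-V/def2-TZVP//B3LYP-D3(BJ)/def2-SVP in the gas phase that comes to 28.9 kcal/mol. The blind forecast of 10.0 kcal/mol for the reaction energy in electronic energy between the separate, relaxed molecules of the two sides at ωB97M-V/def2-TZVP//B3LYP-D3(BJ)/def2-SVP in the gas phase came out 18.9 kcal/mol too low.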